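I start with what is drawn. The reactant is `C=[C:8](C(C)=O)/[C:2](N)=[N:7]/C`. C8 is a vinyl carbon. It carries a terminal methylene end by a double bond, an acetyl group, and the bond to C2. C2 carries an amino group and is double-bonded to N7. N7 carries a methyl group. So the three reacting atoms are C8, C2 and N7, and two of them are already neighbours.

Now the product, `C=[C:8](C(C)=O)[N:7](C)[C-:2]=[NH2+]`. C8 keeps its methylene end and its acetyl group. It now sits on N7. C2 keeps two neighbours, N7 and the amino nitrogen, and is drawn with a formal negative charge next to a positively charged nitrogen. I commit to the bookkeeping. C8-N7 forms. C2-C8 breaks. This is a shift of C8 from C2 to the adjacent nitrogen. At the transition state the reacting atoms form a ring of three atoms.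

What would one expect from the structures alone? The forecaster reasoned that the acetyl group would make C8 a poor nucleophile toward N7. It thought that N7 would be a poor acceptor. The forecaster judged that the product should lie high above the reactant, so the barrier was expected to be high. The forecaster inferred that a high product should give a late, product-like saddle point. It reasoned that C2-C8 would have to be largely broken before C8 could reach N7, so the breaking was expected to change before the forming. The forecaster pictured the bridged arrangement as a maximum, so it expected one continuous stage with no intermediate.

Now I walk the path. Two conventions come at this point. For the energies, energies are given in electronic energy at B3LYP-D3(BJ)/def2-SVP in the gas phase, unless something else is named, and a barrier is counted from the minimum at the reactant end of the path. For the electronic bookkeeping, the charges are IAO charges and the bond orders are of Wiberg's kind, in the IAO basis.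

I look at the triangle just below the top, where C8 has contact with both C2 and N7. There, at 26% of the stretch of the path in which the bonds change the electronic energy at B3LYP-D3(BJ)/def2-SVP in the gas phase is 66.5 kcal/mol above the minimum at the reactant end of the path, with C8-N7 at 1.72 Å (bond order 0.49), C2-C8 at 1.57 Å (0.80).

Where is the top itself? In the calculation the transition state lies at 30% of the stretch of the path in which the bonds change. The climb to it comes out as a barrier of 67.2 kcal/mol in electronic energy above the minimum at the reactant end of the path at B3LYP-D3(BJ)/def2-SVP in the gas phase. Single points on the same geometry give a barrier of 69.5 kcal/mol in electronic energy above the minimum at the reactant end of the path at ωB97M-V/def2-TZVP//B3LYP-D3(BJ)/def2-SVP in the gas phase. On the height, then: the blind forecast of 55.0 kcal/mol for the barrier in electronic energy above the minimum at the reactant end of the path at B3LYP-D3(BJ)/def2-SVP in the gas phase was 12.2 kcal/mol too low.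

As to where the saddle point sits, the blind forecast that the transition state would be late does not hold: judged by how far the bond changes have come, the transition state is central.

What about the two bonds at that point? I note that C8-N7 is further along than C2-C8 at the transition state. For the sequence over the whole path, the blind forecast that C2-C8 would change before C8-N7 along the path has the numbers leaning against it: they put C8-N7 ahead, though not by enough on every measure for a firm call.

Next I go beyond the top and look at what still ties C8 to C2. On the product side, at 76% of the stretch of the path in which the bonds change the electronic energy at B3LYP-D3(BJ)/def2-SVP in the gas phase is 47.1 kcal/mol above the minimum at the reactant end of the path, with C8-N7 at 1.44 Å (bond order 0.97), C2-C8 at 2.12 Å (0.09).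

One question remains, whether anything interrupts the path between these points. The blind forecast that the path would run in one stage holds: along the path the bonds change in one stage.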